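`O=[C:7]1[O:6][CH2:8][C@H:2]1c1ccccn1>>O=[C:7]=[CH:2]c1ccccn1.[O:6]=[CH2:8]`

`O=[C:7]1[O:6][CH2:8][C@H:2]1Cl>>O=[C:7]=[CH:2]Cl.[O:6]=[CH2:8]`

Each of the two reactions drawn here, read from left to right, is a [2+2] cycloreversion of a beta-lactone to a ketene and a carbonyl compound. The 2-pyridyl member and the chloro member start from the same kind of molecule, a beta-lactone: a four-membered ring of three carbons and one oxygen, closed as a cyclic ester. Around the ring, the carbonyl carbon C7 is bonded to the ring oxygen O6, O6 to the methylene carbon C8, C8 to the methine carbon C2, and C2 back to C7. In both reactions the two ring bonds C2-C8 and O6-C7 break, and no bond forms between atoms that were unbonded in the reactant. C2-C7 rises to a double bond, and C8-O6 rises to a double bond. The exocyclic oxygen stays on C7. The one group that is changed stands on C2, a reacting atom that gives up its bond to C8 and keeps the group: the 2-pyridyl member carries there a pyridine ring, attached through the ring carbon next to nitrogen, and the chloro member a chlorine atom. The ketene products are `O=[C:7]=[CH:2]c1ccccn1` from the 2-pyridyl member and `O=[C:7]=[CH:2]Cl` from the chloro member, each with the group still on C2. O6 and C8 leave in both reactions as formaldehyde, `C=O`.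

Both kinds of energy rest on the geometries computed at B3LYP-D3(BJ)/def2-SVP, and the harmonic frequencies are computed there too; the level B3LYP-D3(BJ)/def2-SVP and the gas phase hold for every barrier here; at 1.0 kcal/mol or less a gap counts as too close to call; a barrier means, for both members, the height above the reactant at its lowest located minimum; a free energy here means 298.15 K and an ideal gas at 1 atm for every molecule. The 2-pyridyl member's barrier stands at 50.9 kcal/mol and the chloro member's at 53.9 kcal/mol in electronic energy; between the two lies a gap of 3.0 kcal/mol, the 2-pyridyl member being the lower. In free energy, the 2-pyridyl member has a barrier of 47.8 kcal/mol and the chloro member one of 49.7 kcal/mol; the 2-pyridyl member's is the lower by 1.9 kcal/mol. Going from electronic energy to free energy, the barrier of the 2-pyridyl member moves by -3.1 kcal/mol, that of the chloro member by -4.2 kcal/mol: the gap (the chloro member's barrier less the 2-pyridyl member's) goes from +3.0 kcal/mol to +1.9 kcal/mol and so moves by 1.1 kcal/mol. Taking the counted pairs of the class together, 170 pairs of 138 reactions, by size, the median move is 3.4 kcal/mol for a barrier and 0.5 kcal/mol for a gap, and eight gaps of ten move by 0.8 kcal/mol or less; where the gap is called in electronic energy, in 129 pairs, the order holds in free energy in 115, turns in none and is too close to call in 14; this pair is among those counted. Turning to a further pair of the class, the gap in free energy is usually found within 0.8 kcal/mol of the gap in electronic energy; a barrier by itself moves by 3.4 kcal/mol in the median, at least twice as far as a gap (0.5 kcal/mol); these numbers are on the change of the kind of energy alone, not on how true the harmonic treatment is. With 1.1 kcal/mol, the move of this pair's gap lies beyond the 0.8 kcal/mol that eight of ten keep; the order of the two holds, with the 2-pyridyl member the lower in electronic energy as in free energy.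

How often such an estimate holds was counted on some computed cases of the class; for further cases it may hold less often.

With the geometries unchanged, a better level, ωB97M-V/def2-TZVP, gives electronic barriers of 59.0 kcal/mol for the 2-pyridyl member and 59.1 kcal/mol for the chloro member. By those values the two barriers are too close to rank. In free energy, by the same corrections as above, they become 55.9 kcal/mol for the 2-pyridyl member and 54.9 kcal/mol for the chloro member, so there the two barriers are too close to rank.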